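Which bonds change in the step `COC(=O)O[C:1](=[CH2:2])[CH2:5][O:9][C:8](C)=[S:6]>>COC(=O)O[C:1]([CH2:2][S:6][C:8](C)=[O:9])=[CH2:5]`, and how high is its barrier?

In the reactant `[CH2:2]=[C:1]([CH2:5][O:9][C:8](C)=[S:6])OC(=O)OC`, C1 bears the oxygen of a methyl carbonate group and is double-bonded to the terminal methylene carbon C2. The other neighbour of C1 is the methylene carbon C5, which carries O9. O9 links C5 to the thiocarbonyl carbon C8, and C8 bears a methyl group and the doubly bonded sulfur S6.

The step drawn here, read from left to right, is a concerted [3,3] rearrangement of an O-allylic thiono compound to the S-allylic thiolo compound.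

S6-C2 forms, a new carbon-sulfur bond, and O9-C5 breaks. C8-O9 rises to a double bond, while S6-C8 drops to a single bond. C5-C1 rises to a double bond, and C1-C2 drops to a single bond. At the saddle point, C1, C2, S6, C8, O9 and C5 form a ring of six atoms in a chair shape. The product `[CH2:5]=[C:1]([CH2:2][S:6][C:8](C)=[O:9])OC(=O)OC` is a thioester: C2 now bears S6, C8 is a carbonyl carbon, and C5 is the new terminal methylene carbon.

Electronic energies in the gas phase, barriers from the reactant at its lowest located minimum; both levels on geometries from B3LYP-D3(BJ)/def2-SVP. From B3LYP/def2-SVP to B3LYP-D3(BJ)/def2-SVP this step's barrier goes from 33.6 kcal/mol to 32.1 kcal/mol: by -1.5 kcal/mol. Eight of ten of the 201 steps of its class computed alike show a move between -3.5 kcal/mol and -1.0 kcal/mol, with a median of -2.2 kcal/mol: this step lies inside that span. What carries over to a next step computed alike is the barrier at B3LYP/def2-SVP plus the class's median, with an allowance of 1.3 kcal/mol, as an estimate of the barrier at B3LYP-D3(BJ)/def2-SVP: it held in eight of ten or more of these steps. This step's own barriers, 33.6 kcal/mol at B3LYP/def2-SVP and 32.1 kcal/mol at B3LYP-D3(BJ)/def2-SVP, differ by 1.5 kcal/mol; the sum with the median, 31.4 kcal/mol, is 0.7 kcal/mol off, within the allowance. This step is not among the 201 steps counted.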